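Which groups sit on the reacting atoms? In `[CH2:1]=[C:9](C)c1cccc(C#N)c1`, C9 carries a methyl group and an aryl ring with a cyano group in the meta position, and C1 is a bare methylene end. In `C[C:3](=[O:4])[O:8][OH:6]`, O6 carries H6 and is bonded to O8, and O8 is bonded to C3, whose carbonyl oxygen is O4.

What must change? The step as drawn is `C[C:9](c1cccc(C#N)c1)=[CH2:1].C[C:3](=[O:4])[O:8][OH:6]>>C[C@@:9]1(c2cccc(C#N)c2)[CH2:1][O:6]1.C[C:3]([OH:4])=[O:8]`.

The step drawn here, read from left to right, is an epoxidation of an alkene by a peracid (the Prilezhaev reaction).

C1-O6 and C9-O6 form, H6-O4 forms, and O6-H6 and O6-O8 break. C1-C9 drops to a single bond, C3-O4 drops to a single bond, and O8-C3 rises to a double bond.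

What would the structures lead one to expect? The forecaster reasoned that the methyl group on C9 would raise the electron density of the double bond. It reasoned that the aryl ring would stabilise a partial positive charge at C9. It reasoned that the cyano group would partly cancel that help. The forecaster judged the alkene to be somewhat more nucleophilic than an unsubstituted terminal alkene. The forecaster inferred the height of the barrier from that balance. For the overall energy, the forecaster reasoned that two strong carbon-oxygen bonds would more than repay the weak oxygen-oxygen bond and the carbon-carbon pi bond. It expected the closed ring to take back part of that gain. The forecaster concluded that the step should release energy overall.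

How high is the barrier? Here the level is ωB97M-V/def2-TZVP//B3LYP-D3(BJ)/def2-SVP in the gas phase, energies are told in electronic energy and a barrier is measured from the separated molecules, save where something else is named. The calculation arrives at a 24.3 kcal/mol barrier at ωB97M-V/def2-TZVP//B3LYP-D3(BJ)/def2-SVP in the gas phase, in electronic energy, above the separated molecules. The blind forecast of 14.0 kcal/mol for the barrier in electronic energy above the separated molecules at ωB97M-V/def2-TZVP//B3LYP-D3(BJ)/def2-SVP in the gas phase turned out 10.3 kcal/mol too low.

What becomes of that figure in other kinds of energy? The first entry is a 24.1 kcal/mol barrier at ωB97M-V/def2-TZVP//B3LYP-D3(BJ)/def2-SVP in the gas phase, in electronic energy with zero-point energy, above the separated molecules. The enthalpy of activation is the enthalpy of the saddle point minus that of the starting molecules, the heat that must go in at constant pressure to reach the saddle point. Its value appears as a 24.2 kcal/mol barrier at ωB97M-V/def2-TZVP//B3LYP-D3(BJ)/def2-SVP in the gas phase, in enthalpy, above the separated molecules. Free energy brings a 34.8 kcal/mol barrier at ωB97M-V/def2-TZVP//B3LYP-D3(BJ)/def2-SVP in the gas phase, in free energy (harmonic, 1 atm), above the separated molecules. The treatment of the low modes gives a 36.7 kcal/mol barrier at ωB97M-V/def2-TZVP//B3LYP-D3(BJ)/def2-SVP in the gas phase, in free energy (low modes after Grimme, 1 atm), above the separated molecules. The other standard state gives a 32.9 kcal/mol barrier at ωB97M-V/def2-TZVP//B3LYP-D3(BJ)/def2-SVP in the gas phase, in free energy (harmonic, 1 M), above the separated molecules. With both choices made, the entry is a 34.8 kcal/mol barrier at ωB97M-V/def2-TZVP//B3LYP-D3(BJ)/def2-SVP in the gas phase, in free energy (low modes after Grimme, 1 M), above the separated molecules.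

What does the level of theory do? Level after level on the same structures (the saddle point and the minima on both sides, from B3LYP-D3(BJ)/def2-SVP), the barrier in electronic energy above the separated molecules in the gas phase reads 11.7 kcal/mol at B3LYP-D3(BJ)/def2-SVP, 16.9 kcal/mol at PBE0-D3(BJ)/def2-TZVP, 22.6 kcal/mol at ωB97X-D/def2-SVP and 24.3 kcal/mol at ωB97M-V/def2-TZVP. Put as a shift, in electronic energy in the gas phase, the change from B3LYP-D3(BJ)/def2-SVP to PBE0-D3(BJ)/def2-TZVP//B3LYP-D3(BJ)/def2-SVP raises the barrier, counted from the separated molecules, by 5.2 kcal/mol. Likewise, in electronic energy in the gas phase, the change from B3LYP-D3(BJ)/def2-SVP to ωB97X-D/def2-SVP//B3LYP-D3(BJ)/def2-SVP raises the barrier, counted from the separated molecules, by 10.9 kcal/mol.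

Where does the step lead? The blind forecast of -52.0 kcal/mol for the reaction energy in electronic energy between the separate, relaxed molecules of the two sides at ωB97M-V/def2-TZVP//B3LYP-D3(BJ)/def2-SVP in the gas phase turned out 1.4 kcal/mol too low, which counts as a hit. The calculation reaches a reaction energy of -50.6 kcal/mol at ωB97M-V/def2-TZVP//B3LYP-D3(BJ)/def2-SVP in the gas phase, in electronic energy, between the separate, relaxed molecules of the two sides. The path has a reaction energy of -52.3 kcal/mol at ωB97M-V/def2-TZVP//B3LYP-D3(BJ)/def2-SVP in the gas phase, in electronic energy, between the minima at the two ends of the path. Beside it stands a reaction energy of -51.7 kcal/mol at B3LYP-D3(BJ)/def2-SVP in the gas phase, in electronic energy, between the minima at the two ends of the path.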